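`[H]/N=[C:6]1\[C:8](=C)[CH:7]1[O:4]C`

A methoxy group sits on C7, an imino group on C6 and a methylene end on C8, and these three carbons make up a three-membered ring: `[H]/N=[C:6]1\[C:8](=C)[CH:7]1[O:4]C>>[H]/N=[C:6](/[O:4]C)[CH:7]=[C:8]=C`. The steps of one class all share one pattern of changing bonds between the same elements; in this step a carbon-oxygen bond forms, a carbon-carbon bond breaks, a carbon-oxygen bond breaks and a carbon-carbon single bond becomes a double bond; the members are steps that start from one molecule, taken from two public data sets and computed anew. The sorting looks at the changing bonds and at which of them share an atom, at nothing beyond in the molecule; the members hold up to 10 non-hydrogen atoms. Reactant and product are neutral isomers, with no second molecule on either side. The nitrogen is double-bonded to C6 and bears one hydrogen. The methylene end is double-bonded to C8, so C6 and C8 each have a double bond leaving the ring. C7 is the one saturated ring carbon, and it bears one hydrogen. O4 is the methoxy oxygen, bonded to C7 and to a methyl carbon. That oxygen changes carbons in this step: C7-O4 breaks and C6-O4 forms. C6-C8 breaks too, and with it the ring opens. C7-C8 rises to a double bond. At the saddle point the reacting atoms form a ring of four atoms. The product is an open chain holding a new allene unit, with C8 as its central carbon and the methylene end and C7 at its two ends. C7 is joined to C6, which now bears both the imino group and the methoxy group. Barriers from the minimum at the reactant end of the path, in electronic energy, in the gas phase, on geometries optimised at B3LYP-D3(BJ)/def2-SVP. +0.3 kcal/mol: by so much this step's barrier moves from B3LYP/def2-SVP, 61.4 kcal/mol, to B3LYP-D3(BJ)/def2-SVP, 61.7 kcal/mol. That move has a median of -0.1 kcal/mol in its class (343 steps computed alike) and runs from -0.8 kcal/mol to +0.4 kcal/mol in eight of ten: this step lies inside that span. The class's median move is small, -0.1 kcal/mol, so it is the allowance that counts; for a next step of this class computed alike, add the class's median to its barrier at B3LYP/def2-SVP and allow 0.7 kcal/mol either way for the barrier at B3LYP-D3(BJ)/def2-SVP: the sum lay that near in eight of ten or more of the steps counted. With nothing added this step's barriers at B3LYP/def2-SVP and at B3LYP-D3(BJ)/def2-SVP lie 0.3 kcal/mol apart; with the median added the sum reads 61.3 kcal/mol and misses by 0.4 kcal/mol: within the allowance; here the barrier at B3LYP/def2-SVP taken as it is lies nearer than the sum. This step belongs to the 343 steps counted.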